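In the reaction `C[CH:3]=[C:9]=O.O=[C:5]=[CH:2]Br>>C[C@@H:3]1[C:9](=O)[C@@H:2](Br)[C:5]1=O`, a methyl group and a hydrogen atom sit on C3, a bromine atom and a hydrogen atom sit on C2, and C9 and C5 each carry one oxygen atom and no hydrogen. The step drawn here, read from left to right, is a [2+2] cycloaddition of two ketenes to a cyclobutane-1,3-dione. One molecule, `C[CH:3]=[C:9]=O`, is methylketene: its end carbon C3 is double-bonded to the inner carbon C9, and C9 is double-bonded to its oxygen. The other molecule, `O=[C:5]=[CH:2]Br`, is bromoketene: its end carbon C2 is double-bonded to the inner carbon C5, and C5 is double-bonded to its oxygen. Each molecule therefore enters with one carbon-carbon double bond, C3-C9 in methylketene and C2-C5 in bromoketene. The end carbon of each molecule bonds to the inner carbon of the other. Two bonds form, C3-C5 and C9-C2. In the same step, C3-C9 drops to a single bond and C2-C5 drops to a single bond. No bond breaks as drawn, and each carbon-oxygen double bond stands on both sides of the arrow. The product `C[C@H:3]1[C:5](=O)[C@H:2](Br)[C:9]1=O` has a new four-membered ring of carbon atoms. In that ring C9 and C5 are ketone carbons, each bonded to C2 and C3, and they have no bond to each other. C3 bears the methyl group and a hydrogen atom, C2 bears the bromine atom and a hydrogen atom, and both are stereocentres as drawn. Electronic energies in the gas phase, barriers from the separated molecules; both levels on geometries from B3LYP-D3(BJ)/def2-SVP. The barrier of this step: 9.0 kcal/mol at B3LYP-D3(BJ)/def2-SVP; 10.8 kcal/mol at B3LYP-D3(BJ)/def2-TZVP; the move, +1.8 kcal/mol. Its class, 99 steps computed alike, has a median of +3.0 kcal/mol for that change, with eight of ten from +1.7 kcal/mol to +4.0 kcal/mol: this step lies inside that span. In eight of ten or more of these steps the class's median, added to the barrier at B3LYP-D3(BJ)/def2-SVP, gave the barrier at B3LYP-D3(BJ)/def2-TZVP to within 1.3 kcal/mol: on a next step of the class computed alike allow for that much. This step's own sum, 12.0 kcal/mol, misses its barrier at B3LYP-D3(BJ)/def2-TZVP by 1.2 kcal/mol: within the allowance; without the median added the miss is 1.8 kcal/mol; this step is itself among the 99 steps counted.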